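Take this reaction and look at what sits on the reacting atoms: `[CH:3]#[N+:8][NH-:9].CC(=O)[C:2](C)=[CH2:7]>>CC(=O)[C@@:2]1(C)[CH:3]=[N:8][NH:9][CH2:7]1`. As drawn, from left to right, this step is a 1,3-dipolar cycloaddition of a nitrile imine to an alkene.

What do you see at the carbon end of the nitrile imine? C3 carries one hydrogen, and a triple bond joins it to N8. N8 bears the formal positive charge and has no hydrogen. Next along the chain comes N9, which bears the formal negative charge and one hydrogen. That is the whole molecule: three atoms in a chain, C3, N8 and N9, with a hydrogen at each end.

Now the alkene. What does its double bond join? It runs between C2 and C7. C7 is a methylene end with two hydrogens. C2 has no hydrogen: it carries a methyl group and an acetyl group, and the carbonyl carbon of that acetyl group is bonded directly to C2.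

Which bonds have to change? Two new bonds form, C3-C2 and N9-C7. Each joins one end of the chain to one carbon of the alkene: C3 bonds to C2, the carbon with the two groups, and N9 bonds to the methylene end C7. C2-C7 drops to a single bond. C3-N8 goes from a triple bond to a double bond as drawn, and the formal charges on N8 and N9 are gone.

What is new in the product? It has a five-membered ring of C2, C3, N8, N9 and C7. C2 now bears four carbons, namely its methyl group, its acetyl group, C3 and C7, and it is a stereocentre, while N9 keeps its hydrogen.

Counted from the separated molecules: electronic energies, gas phase, geometries from B3LYP-D3(BJ)/def2-SVP throughout. This step's barrier is 2.7 kcal/mol at B3LYP-D3(BJ)/def2-SVP and 5.9 kcal/mol at ωB97M-V/def2-TZVP: it moves by +3.2 kcal/mol. Over 173 steps of the class, computed alike, that change has a median of +3.7 kcal/mol; its middle eight tenths run from +3.0 kcal/mol to +5.3 kcal/mol: this step lies inside that span. In eight of ten or more of these steps the class's median, added to the barrier at B3LYP-D3(BJ)/def2-SVP, gave the barrier at ωB97M-V/def2-TZVP to within 1.6 kcal/mol: on a next step of the class computed alike allow for that much. For this step too the sum came within the allowance: 6.4 kcal/mol, 0.5 kcal/mol from its barrier at ωB97M-V/def2-TZVP.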